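Start with me at the reactant end of the path, where both molecules are whole and every bond stands as drawn: `O=C(C(F)(F)F)[C:9]#[N+:4][S-:8].CC[C:3]#[C:2]C(=O)OC>>CC[c:3]1[c:9](C(=O)C(F)(F)F)[n:4][s:8][c:2]1C(=O)OC`.

As drawn, from left to right, this step is a 1,3-dipolar cycloaddition of a nitrile sulfide to an alkyne.

What can you read off the left-hand molecule? C9 carries a carbonyl group, and that carbonyl carbon bears a trifluoromethyl group. C9 is triple-bonded to N4, and N4 is bonded to S8. You will see a formal positive charge on N4 and a formal negative charge on S8. Now the partner. C3 and C2 are joined by a triple bond, with an ethyl group on C3 and a methyl ester group on C2.

What must change? Read the labels across the arrow. C9-C3 forms, and S8-C2 forms. Those are the two new bonds. The product as drawn has a five-membered ring holding one nitrogen and one sulfur. Walk round that ring and you pass C3, C9, N4, S8 and C2. The bonds C9-N4 and C3-C2, each drawn triple on the left, are ring bonds on the right. Every substituent stays on its atom.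

We need two conventions for the walk along the path. For the energies, what follows is electronic energy at B3LYP-D3(BJ)/def2-SVP in the gas phase wherever nothing else is named, with each barrier counted from the complex of the two partners. For the bonds, bond orders are Wiberg bond orders in the IAO basis.

Where does the transition state lie? In the calculation, the transition state lies at 23% of the stretch of the path in which the bonds change, and judged by how far the bond changes have come, the transition state is early.

Take C9 with C3 and S8 with C2 on the computed path: at 23% of the stretch of the path in which the bonds change the electronic energy at B3LYP-D3(BJ)/def2-SVP in the gas phase is 9.4 kcal/mol above the complex of the two partners, with C9-C3 at 2.50 Å (bond order 0.17), S8-C2 at 2.67 Å (0.18).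

How high is the barrier? The climb comes out as a barrier of 9.4 kcal/mol in electronic energy above the complex of the two partners at B3LYP-D3(BJ)/def2-SVP in the gas phase. Right beside it stands a barrier of 8.9 kcal/mol in electronic energy above the complex of the two partners at ωB97M-V/def2-TZVP//B3LYP-D3(BJ)/def2-SVP in the gas phase.

Do the two new bonds change together, or one after the other? At the transition state, S8-C2 and C9-C3 are about equally far along.

And where along the path is each bond half changed? C9-C3 is half changed at 52% of the stretch of the path in which the bonds change, and S8-C2 is half changed at 52% of that stretch.

Now return to C9-C3 and S8-C2 at the next stop: at 51% of the stretch of the path in which the bonds change the electronic energy at B3LYP-D3(BJ)/def2-SVP in the gas phase is 1.0 kcal/mol below the complex of the two partners, with C9-C3 at 2.08 Å (bond order 0.59), S8-C2 at 2.38 Å (0.56).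

The point at 51% of that stretch is not the path's end: its energy stands 81.5 kcal/mol above the minimum at the product end of the path.

The calculation gives a -82.5 kcal/mol reaction energy in electronic energy between the minima at the two ends of the path at B3LYP-D3(BJ)/def2-SVP in the gas phase. This step's reaction energy is better taken from ωB97M-V/def2-TZVP, which on the same geometries gives -94.9 kcal/mol.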